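In `Clc1cccc([C:1]#[N+:9][O-:8])c1`, the carbon C1 carries a meta-chlorophenyl ring and is bonded to N9, which bears O8. In `C1CC1[C:5]#[CH:2]`, C5 carries a cyclopropyl ring, and its triple-bond partner C2 carries one hydrogen. The reaction as drawn is `Clc1cccc([C:1]#[N+:9][O-:8])c1.C1CC1[C:5]#[CH:2]>>Clc1cccc(-[c:1]2[n:9][o:8][c:5](C3CC3)[cH:2]2)c1`. As drawn, from left to right, this step is a 1,3-dipolar cycloaddition of a nitrile oxide to an alkyne. Two bonds must form, C1-C2 and O8-C5. The product ring holds five atoms: C1, N9, O8, C5 and C2.

The forecaster expected the meta chlorine to lower the frontier orbitals of the dipole slightly, which should ease the interaction with the alkyne a little. The cyclopropyl group was thought to donate mildly, and it should stabilize partial positive charge at C5 in a transition state with C1-C2 forming ahead of O8-C5. For the reaction energy, the forecaster reasoned that turning the triple bond and the cumulated bonds of the nitrile oxide into a ring with two new sigma bonds should be exothermic, and it expected the chloro and cyclopropyl groups to shift the value only slightly.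

The setting, unless another is named: electronic energy, ωB97M-V/def2-TZVP//B3LYP-D3(BJ)/def2-SVP, the gas phase, with a barrier measured from the separated molecules. For the climb to the saddle point, the calculation finds a barrier of 14.6 kcal/mol at ωB97M-V/def2-TZVP//B3LYP-D3(BJ)/def2-SVP in the gas phase, in electronic energy, above the separated molecules. The blind forecast of 13.0 kcal/mol for the barrier in electronic energy above the separated molecules at ωB97M-V/def2-TZVP//B3LYP-D3(BJ)/def2-SVP in the gas phase proved 1.6 kcal/mol too low, which counts as a hit.

Zero-point energy is the vibrational energy that a molecule keeps even in its lowest vibrational state. With this term included, the step has a barrier of 14.8 kcal/mol at ωB97M-V/def2-TZVP//B3LYP-D3(BJ)/def2-SVP in the gas phase, in electronic energy with zero-point energy, above the separated molecules. Enthalpy comes next, with a barrier of 14.7 kcal/mol at ωB97M-V/def2-TZVP//B3LYP-D3(BJ)/def2-SVP in the gas phase, in enthalpy, above the separated molecules. Free energy is the following kind, and the harmonic treatment yields a barrier of 26.4 kcal/mol at ωB97M-V/def2-TZVP//B3LYP-D3(BJ)/def2-SVP in the gas phase, in free energy (harmonic, 1 atm), above the separated molecules. Treating the low modes after Grimme gives a barrier of 27.8 kcal/mol at ωB97M-V/def2-TZVP//B3LYP-D3(BJ)/def2-SVP in the gas phase, in free energy (low modes after Grimme, 1 atm), above the separated molecules. With the other standard state, the harmonic treatment comes to a barrier of 24.5 kcal/mol at ωB97M-V/def2-TZVP//B3LYP-D3(BJ)/def2-SVP in the gas phase, in free energy (harmonic, 1 M), above the separated molecules. The same standard state with the low modes after Grimme comes to a barrier of 25.9 kcal/mol at ωB97M-V/def2-TZVP//B3LYP-D3(BJ)/def2-SVP in the gas phase, in free energy (low modes after Grimme, 1 M), above the separated molecules.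

From the other starting point, the calculation reports a barrier of 20.5 kcal/mol at ωB97M-V/def2-TZVP//B3LYP-D3(BJ)/def2-SVP in the gas phase, in electronic energy, above the complex of the two partners. The enthalpy counterpart is a barrier of 19.2 kcal/mol at ωB97M-V/def2-TZVP//B3LYP-D3(BJ)/def2-SVP in the gas phase, in enthalpy, above the complex of the two partners. The harmonic free-energy counterpart is a barrier of 21.9 kcal/mol at ωB97M-V/def2-TZVP//B3LYP-D3(BJ)/def2-SVP in the gas phase, in free energy (harmonic, 1 atm), above the complex of the two partners. With the low modes after Grimme, the step shows a barrier of 21.1 kcal/mol at ωB97M-V/def2-TZVP//B3LYP-D3(BJ)/def2-SVP in the gas phase, in free energy (low modes after Grimme, 1 atm), above the complex of the two partners.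

Where does the step lead? It ends with a reaction energy of -87.2 kcal/mol at ωB97M-V/def2-TZVP//B3LYP-D3(BJ)/def2-SVP in the gas phase, in electronic energy, between the separate, relaxed molecules of the two sides. The blind forecast of -70.0 kcal/mol for the reaction energy in electronic energy between the separate, relaxed molecules of the two sides at ωB97M-V/def2-TZVP//B3LYP-D3(BJ)/def2-SVP in the gas phase proved 17.2 kcal/mol too high. The path has a reaction energy of -80.2 kcal/mol at ωB97M-V/def2-TZVP//B3LYP-D3(BJ)/def2-SVP in the gas phase, in electronic energy, between the minima at the two ends of the path. A second value is a reaction energy of -74.6 kcal/mol at B3LYP-D3(BJ)/def2-SVP in the gas phase, in electronic energy, between the minima at the two ends of the path.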